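Look at the reaction as drawn, `Cl[C:4]#[N+:7][N-:6]c1ccccc1.C[CH:1]=[CH2:9]>>C[C@H:1]1[N:6](c2ccccc2)[N:7]=[C:4](Cl)[CH2:9]1`, and start with the groups on the reacting atoms. The step drawn here, read from left to right, is a 1,3-dipolar cycloaddition of a nitrile imine to an alkene.

In the nitrile imine `Cl[C:4]#[N+:7][N-:6]c1ccccc1` you find a chlorine atom on C4 and a phenyl ring on N6. These are the two ends of the chain of C4, N7 and N6. What sits on N7, the atom between them? No group at all: it has only its two neighbours and a formal positive charge, while N6 has the formal negative charge. C4 and N7 are joined by a triple bond, N7 and N6 by a single bond.

Now the other partner, the alkene `[CH2:9]=[CH:1]C`. Its double bond joins C1 and C9. C1 bears the methyl group and one hydrogen; C9 is the methylene end, with two hydrogens and no other group.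

Which atom meets which? Read the right-hand side and you see that two bonds form: C4-C9, between the chlorine-bearing carbon and the methylene end, and N6-C1, between the phenyl-bearing nitrogen and the methyl-bearing carbon.

And the old multiple bonds? C9-C1 drops to a single bond. C4-N7, drawn triple on the left, is drawn double on the right.

What is new is a neutral ring of five atoms, closed through those two bonds. C4 keeps its chlorine and N6 its phenyl ring, and C1, with its methyl group, is now a stereocentre, drawn in one configuration.

On geometries from B3LYP-D3(BJ)/def2-SVP throughout: electronic energies in the gas phase, with barriers from the complex of the two partners. From the separated molecules this step's barrier at M06-2X/def2-TZVP reads 4.8 kcal/mol; they first bind to a complex 3.6 kcal/mol below them, and from that complex the barriers here are counted. Between M06-2X/def2-TZVP and ωB97M-V/def2-TZVP this step's barrier moves by -1.2 kcal/mol: from 8.4 kcal/mol to 7.2 kcal/mol. That move has a median of -1.0 kcal/mol in its class (285 steps computed alike) and runs from -1.4 kcal/mol to -0.5 kcal/mol in eight of ten: this step lies inside that span. In eight of ten or more of these steps the class's median, added to the barrier at M06-2X/def2-TZVP, gave the barrier at ωB97M-V/def2-TZVP to within 0.5 kcal/mol: on a next step of the class computed alike allow for that much. This step's own sum, 7.4 kcal/mol, misses its barrier at ωB97M-V/def2-TZVP by 0.2 kcal/mol: within the allowance; taken as it is, the barrier at M06-2X/def2-TZVP misses that at ωB97M-V/def2-TZVP by 1.2 kcal/mol; this step is itself among the 285 steps counted.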